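The first look goes to the drawing, `C/[CH:6]=[N:5]\[C@@H:8](N)[N:4](C)C>>C[C@H:6](/[N:5]=[CH:8]/N)[N:4](C)C`. The forecaster thought at once of a shift of N4 across a three-atom frame. On the left, N4, the dimethylamino nitrogen, sits on C8. That same carbon also bears an amino group and a hydrogen, and it is bonded to N5. N5 is double bonded to C6, and C6 bears a methyl group and a hydrogen. On the right, N4 sits on C6 and the amino group stays on C8. The drawing therefore asks for two changes of partner: N4-C6 forms and C8-N4 breaks. Along with them, C6-N5 drops to a single bond and C8-N5 rises to a double bond. N5 stands between the two carbons, so those carbons are one atom apart, and N4 has to get from one to the other.

The forecaster reasoned that N4 would stay attached to the same unit throughout. It inferred a ring of four atoms at the transition state, made up of C6, N5, C8 and N4. The forecaster argued that the lone pair on N4 could engage the new pi system, so that the shift would be allowed. It expected the ring to cost energy because N4 would have to bridge the two carbons. The forecaster expected a barrier above that of a simple bond rotation or a proton transfer and below that of a forbidden shift. The forecaster reasoned that the amino group on C8 would gain conjugation with the new double bond. It concluded that the step should release energy. It expected the two partial bonds to N4 to come out close in length, with C8-N4 the shorter of the pair. The forecaster judged that difference slight and the overall position central.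

Now for the calculation, and first the question any chemist asks of a step like this: how high is the climb? Barriers are counted from the minimum at the reactant end of the path; unless something else is named they are given in electronic energy, in the gas phase, at ωB97M-V/def2-TZVP//B3LYP-D3(BJ)/def2-SVP. For this shift the calculation arrives at a barrier of 46.8 kcal/mol in electronic energy above the minimum at the reactant end of the path at ωB97M-V/def2-TZVP//B3LYP-D3(BJ)/def2-SVP in the gas phase. The blind forecast of 33.0 kcal/mol for the barrier in electronic energy above the minimum at the reactant end of the path at ωB97M-V/def2-TZVP//B3LYP-D3(BJ)/def2-SVP in the gas phase lies 13.8 kcal/mol under the calculated value. The ledger for the whole step shows a reaction energy of -5.3 kcal/mol in electronic energy between the minima at the two ends of the path at ωB97M-V/def2-TZVP//B3LYP-D3(BJ)/def2-SVP in the gas phase.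

What happens to the bond that has to break? The starting structure has C8-N4 at 1.46 Å at the reactant end of the path. The optimised transition state has C8-N4 at 1.63 Å at the transition state. The forecast of 1.95 Å for C8-N4 is 0.32 Å longer than the calculated value.

And the bond that has to form? The finished product has N4-C6 at 1.46 Å at the product end of the path. The transition state shows N4-C6 at 1.85 Å at the transition state. The forecast of 2.10 Å for N4-C6 is 0.25 Å longer than the calculated value.

Lengths are one way to read a structure, and bond orders and charges are another. The charges are IAO charges and the bond orders are of Wiberg's kind, in the IAO basis, at B3LYP-D3(BJ)/def2-SVP. Where does the charge sit? The atom on the move shows N4 with a charge of -0.25 e at the reactant end of the path and N4 with a charge of -0.13 e at the transition state. The carbon that receives it shows C6 with a charge of 0.06 e at the reactant end of the path and C6 with a charge of 0.16 e at the transition state. The carbon it departs from shows C8 with a charge of 0.19 e at the reactant end of the path and C8 with a charge of 0.22 e at the transition state.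

Next come the four bonds in the ring. The two partial bonds to the migrating nitrogen show an N4-C6 bond order of 0.57 and a C8-N4 bond order of 0.76. The two bonds of the frame show a C6-N5 bond order of 1.31 and a C8-N5 bond order of 1.11.

How far has each change gone? N4-C6 stands at 56% of its change in bond order. For the other partner, C8-N4 stands at 23% of its change in bond order. At the transition state, N4-C6 is further along than C8-N4, and the structure has a synchronicity of 0.58 at the transition state. The path has a single stage. The two forming and breaking bonds have made 40% of their change in bond order on average at the transition state. The blind forecast that the transition state would be central does not hold: the transition state is early.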